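Begin with what the forecaster could see, and what it could not. It saw no computed number: no energy, no length, no bond order. What it saw was the drawn step, with the bonds that change: `Cc1ccc([C:4]2=[CH:6][CH2:7][S:9](=O)(=O)[C@@H:8]2C)cc1>>Cc1ccc(/[C:4]([CH:6]=[CH2:7])=[CH:8]\C)cc1.O=[S:9]=O`. The step drawn here, read from left to right, is a cheletropic loss of sulfur dioxide from a 3-sulfolene to a diene.

Read the left side as you would at the board. The reactant holds a five-membered ring. Going round it, you pass C4, C6, C7, S9 and C8. S9 carries two oxygens and is bonded to C7 and C8. A double bond joins C4 and C6, an aryl group sits on C4, and a methyl group sits on C8. Now read across the arrow. C7-S9 breaks and C8-S9 breaks, so S9 leaves with its two oxygens. C7-C6 rises to a double bond, C4-C8 rises to a double bond, and C6-C4 drops to a single bond.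

What would you reason from that drawing? The forecaster reasoned that the barrier should depend on how far the two carbon-sulfur bonds must stretch before the forming diene and the departing sulfur dioxide repay the cost. It thought the unsubstituted ring should need heating to lose sulfur dioxide. The aryl group on C4 should conjugate with the diene taking shape, and that should ease the transition state. The forecaster thought the methyl group on C8 should help that carbon carry partial negative or radical character as its bond to sulfur lengthens, but was mistaken about negative charge: a methyl group is a donor, and helps with radical or positive character. The forecaster reasoned that these two groups should trim the intrinsic cost of the unsubstituted ring. Both groups were expected to ease rupture of C8-S9 relative to C7-S9, which is probably mistaken for the aryl group: it sits on the middle carbon of the allyl unit left by breaking C8-S9, but conjugates with an end of the one left by breaking C7-S9. The forecaster inferred that C8-S9 would be stretched distinctly more than C7-S9 at the saddle point. The forecaster judged that the saddle point would be central, because both carbon-sulfur bonds would be only partly broken and the diene only partly formed there.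

Now open the calculation. What does the path look like? The path has a single stage. The saddle point carries a single imaginary frequency of 290i cm-1. What moves in that mode? C7-S9 makes up 60% of the stretching of the two breaking bonds in the imaginary mode, and C8-S9 makes up 40% of the stretching of the two breaking bonds in the imaginary mode.

Take the bond to the methylene end. The ring has C7-S9 measuring 1.83 Å at the reactant end of the path, and the saddle point has C7-S9 measuring 2.40 Å at the transition state. The forecast of 2.25 Å for C7-S9 came out 0.15 Å too short, which counts as a hit. Turn then to the carbon with the methyl group. Here the ring shows C8-S9 measuring 1.86 Å at the reactant end of the path, and the saddle point shows C8-S9 measuring 2.19 Å at the transition state. The forecast of 2.45 Å for C8-S9 came out 0.26 Å too long. Side by side, C8-S9 at the transition state, 2.19 Å, is shorter than C7-S9, 2.40 Å. The guess that C8-S9 would be stretched distinctly more than C7-S9 does not hold.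

Now leave the lengths. Bond orders are Wiberg bond orders in the IAO basis and charges are IAO charges, at B3LYP-D3(BJ)/def2-SVP. The saddle point has a bond order of 0.31 for C7-S9 at the transition state beside a bond order of 0.41 for C8-S9. And the carbon skeleton of the diene? There you find a bond order of 1.42 for C7-C6, a bond order of 1.27 for C4-C8 and a bond order of 1.45 for C6-C4. What of the sulfur? The ring gives a charge of 1.90 e on S9 at the reactant end of the path, and the saddle point gives a charge of 1.52 e on S9 at the transition state. How far along are the breaking bonds? C7-S9 has covered 60% of the way to its product bond order, and C8-S9 has covered 47% of the way to its product bond order. On average the two breaking bonds stand at 54% of their change in bond order. The blind forecast that the transition state would be central holds: the saddle point is central.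

That leaves the height of the pass. Barriers are counted from the minimum at the reactant end of the path; unless something else is named they are given in electronic energy, in the gas phase, at PBE0-D3(BJ)/def2-TZVP//B3LYP-D3(BJ)/def2-SVP. For the step as drawn, the calculation gives a 21.7 kcal/mol reaction energy in electronic energy between the minima at the two ends of the path at PBE0-D3(BJ)/def2-TZVP//B3LYP-D3(BJ)/def2-SVP in the gas phase. And the pass itself? The climb comes out as a 31.7 kcal/mol barrier in electronic energy above the minimum at the reactant end of the path at PBE0-D3(BJ)/def2-TZVP//B3LYP-D3(BJ)/def2-SVP in the gas phase. The blind forecast of 30.0 kcal/mol for the barrier in electronic energy above the minimum at the reactant end of the path at PBE0-D3(BJ)/def2-TZVP//B3LYP-D3(BJ)/def2-SVP in the gas phase came out 1.7 kcal/mol too low, which counts as a hit.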